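`C[C:7](C)=[S+:5][O-:3].C[Si](C)(C)C[C:1]#[CH:6]`

The question is which bonds change between the labelled atoms of this step, and what its barrier says for a further step of the class. Two methyl groups sit on C7 of the sulfine `C[C:7](C)=[S+:5][O-:3]`, where C7 is doubly bonded to S5 and S5 carries O3; S5 bears a formal positive charge and O3 a formal negative one. C1 of the alkyne `C[Si](C)(C)C[C:1]#[CH:6]` bears a methylene group with a trimethylsilyl group on it, and C6, the other alkyne carbon, bears one hydrogen. The product is `C[Si](C)(C)C[C:1]1=[CH:6][O:3][S:5][C:7]1(C)C`. The step drawn here, read from left to right, is a 1,3-dipolar cycloaddition of a sulfine (a thiocarbonyl oxide) to an alkyne. C7-C1 forms between the carbon with the two methyl groups and the alkyne carbon with the silylated methylene. O3-C6 forms at the alkyne carbon with the hydrogen. C7-S5 drops to a single bond, and C1-C6, drawn triple in the alkyne, is drawn double in the product. The ring of the product has five atoms, C7, C1, C6, O3 and S5, and neither S5 nor O3 bears a formal charge there. Nothing was optimised in a solvent model: the gas-phase geometries are kept, and the energy in such a model is computed on them as they are; barriers are heights above the separated molecules; every barrier here is an electronic energy at B3LYP-D3(BJ)/def2-SVP. For this step a barrier of 15.0 kcal/mol in the gas phase stands beside one of 17.0 kcal/mol in a conductor-like polarizable continuum model of toluene, a shift of +2.0 kcal/mol with the change of medium. In the class as counted, 695 steps, a median shift of +1.7 kcal/mol is found, and a span of +0.9 kcal/mol to +2.3 kcal/mol for eight of ten; this step, itself counted, lies within that span. Turning to a further step of this class, the barrier in the gas phase plus 1.7 kcal/mol serves as the estimate of the one in the conductor-like model of toluene, plus or minus 0.8 kcal/mol, the span's greatest distance from the median; the margin is as wide as the shift scatters in the class and says nothing of a model's accuracy. For the step at hand, 15.0 kcal/mol plus 1.7 kcal/mol gives 16.7 kcal/mol, while the conductor-like model of toluene gives 17.0 kcal/mol, and that leaves 0.3 kcal/mol, inside the margin; had nothing been added, 2.0 kcal/mol would lie between the two. A basis as small as def2-SVP describes oxidised sulfur poorly. B3LYP-D3(BJ)/def2-SVP puts this step's gas-phase barrier too low: on the same geometries ωB97M-V/def2-TZVP gives 25.8 kcal/mol.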